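Question: how does the five-membered ring of `C[c:9]1[nH:7][nH][c:8](=O)[c:2]1C` break up into `CC#CC` and `O=C1NN1`, how high is the barrier, and what does the transition state look like?

The forecaster thought at once of a costly ring fragmentation. The drawn structures show what has to happen. C8-C2 breaks and N7-C9 breaks, which frees C2 and C9 with their two methyl groups as the four-carbon product. N7-C8 forms, so the carbonyl carbon and the two nitrogen atoms close into a three-membered ring. The four reacting atoms N7, C8, C2 and C9 make up a ring of four atoms at the transition state.

The forecaster reasoned that the reactant ring is stabilised by delocalisation between the nitrogen atoms, the carbonyl group and the ring double bond. It reasoned that the fragmentation would destroy this stabilisation. The small ring product was expected to be poor in energy, with its carbonyl carbon forced into an angle that it should dislike. The forecaster concluded that the step would cost a great deal of energy and that the barrier should be very high. The forecaster inferred that such a costly step should have a late transition state, with both breaking bonds stretched. The forecaster argued that C2 could take up alkyne character readily, so it expected C8-C2 to be the more advanced break. N7-C9 was expected to be the shorter of the two breaking bonds at the saddle point.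

Now the geometry. The ring starts with C8-C2 measuring 1.47 Å at the reactant end of the path and N7-C9 measuring 1.40 Å. At the saddle point the calculation gives N7-C8 at 1.54 Å and C8-C2 at 1.72 Å and N7-C9 at 2.22 Å at the transition state. The new bond ends as N7-C8 measuring 1.38 Å at the product end of the path.

How far has each bond changed? Here the charges are IAO charges and the bond orders are of Wiberg's kind, in the IAO basis, at B3LYP-D3(BJ)/def2-SVP. For the two breaking bonds the calculation finds that N7-C9 has made 83% of its change in bond order at the transition state, while C8-C2 has made 45% of its change in bond order. The forecast that C8-C2 would be the more advanced break does not hold. For the closing bond, N7-C8 has made 71% of its change in bond order. Between the two departing carbon atoms the calculation gives a C9-C2 bond order of 2.14. On the sequence, along the path C8-C2 lags behind N7-C9, and along the path the bonds change in one stage. The nitrogen atom that changes partners goes from a charge of -0.24 e on N7 at the reactant end of the path to a charge of -0.41 e on N7 at the transition state.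

Next the energies, for which a convention is needed: what follows is electronic energy at M06-2X/def2-TZVP on geometries from B3LYP-D3(BJ)/def2-SVP in the gas phase wherever nothing else is named, with each barrier counted from the minimum at the reactant end of the path. The calculation gives a barrier of 119.1 kcal/mol in electronic energy above the minimum at the reactant end of the path at M06-2X/def2-TZVP//B3LYP-D3(BJ)/def2-SVP in the gas phase. The two products lie at a reaction energy of 75.2 kcal/mol in electronic energy between the minima at the two ends of the path at M06-2X/def2-TZVP//B3LYP-D3(BJ)/def2-SVP in the gas phase.

The verdicts follow item by item. On the height of the climb: the blind forecast of 88.0 kcal/mol for the barrier in electronic energy above the minimum at the reactant end of the path at M06-2X/def2-TZVP//B3LYP-D3(BJ)/def2-SVP in the gas phase came out 31.1 kcal/mol too low. On the bond from the carbonyl carbon to the departing fragment: the blind forecast of 2.25 Å for C8-C2 at the transition state came out 0.53 Å too long. On the bond from nitrogen to the departing fragment: the forecast of 2.05 Å for N7-C9 came out 0.17 Å too short. On the place of the saddle point along the path: the blind forecast that the transition state would be late holds: the saddle point is late.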